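Question: how high is the barrier for the addition of `O=C=CF` to `C1=COCCC1`, and how does the answer depend on what is meant by the barrier?

Start from the structures as drawn. In `O=[C:5]=[CH:8]F` the carbon C5 carries the doubly bonded oxygen, and its neighbour C8 carries a fluorine and a hydrogen. In `C1CO[CH:6]=[CH:2]C1` the ring oxygen sits on C6, while C2 is joined to a methylene group of the six-membered ring. C8-C2 forms and C5-C6 forms, so a four-membered ring closes in `O=C1[C@H](F)[C@H]2CCCO[C@@H]12`.

The forecaster reasoned that fluorine would make its partner more reactive. It reasoned that the ring oxygen would make the other partner a good donor. The barrier should then lie below that of unsubstituted partners, but the forecaster thought that the twisted approach would still cost something. For the reaction energy, the forecaster argued that trading two pi bonds for two sigma bonds should release energy, and it thought that the small ring of the product would take back a part of the gain.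

A convention is needed here: energies are given in electronic energy at ωB97M-V/def2-TZVP//B3LYP-D3(BJ)/def2-SVP in the gas phase, unless something else is named, and a barrier is counted from the separated molecules. The saddle point then stands at a barrier in electronic energy above the separated molecules at ωB97M-V/def2-TZVP//B3LYP-D3(BJ)/def2-SVP in the gas phase that comes to 19.6 kcal/mol. The blind forecast of 14.0 kcal/mol for the barrier in electronic energy above the separated molecules at ωB97M-V/def2-TZVP//B3LYP-D3(BJ)/def2-SVP in the gas phase came out 5.6 kcal/mol too low. Between the two sides the calculation finds a -35.1 kcal/mol reaction energy in electronic energy between the separate, relaxed molecules of the two sides at ωB97M-V/def2-TZVP//B3LYP-D3(BJ)/def2-SVP in the gas phase. On that quantity, the blind forecast of -31.0 kcal/mol for the reaction energy in electronic energy between the separate, relaxed molecules of the two sides at ωB97M-V/def2-TZVP//B3LYP-D3(BJ)/def2-SVP in the gas phase came out 4.1 kcal/mol too high.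

Now the kind of energy. Zero-point energy is the vibrational energy that a molecule keeps even in its lowest vibrational state. With it included, going from electronic energy to electronic energy with zero-point energy at B3LYP-D3(BJ)/def2-SVP in the gas phase raises the barrier, counted from the separated molecules, by 1.4 kcal/mol. As for the next kind, going from electronic energy to enthalpy at B3LYP-D3(BJ)/def2-SVP in the gas phase moves the barrier, counted from the separated molecules, by 0.4 kcal/mol, which counts as about the same. For the free energy, going from electronic energy to free energy (harmonic, 1 atm) at B3LYP-D3(BJ)/def2-SVP in the gas phase raises the barrier, counted from the separated molecules, by 14.5 kcal/mol. Treating the low modes differently leaves a barrier in free energy (low modes after Grimme, 1 atm) above the separated molecules at ωB97M-V/def2-TZVP//B3LYP-D3(BJ)/def2-SVP in the gas phase that comes to 34.3 kcal/mol. Changing the standard state as well leads to a barrier in free energy (low modes after Grimme, 1 M) above the separated molecules at ωB97M-V/def2-TZVP//B3LYP-D3(BJ)/def2-SVP in the gas phase that comes to 32.4 kcal/mol.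

Next the level of theory, on unchanged geometries: with the saddle point and the minima on both sides kept as optimised at B3LYP-D3(BJ)/def2-SVP, the barrier in electronic energy above the separated molecules in the gas phase comes to 13.3 kcal/mol at B3LYP-D3(BJ)/def2-SVP, 17.4 kcal/mol at B3LYP/6-31G(d), 9.5 kcal/mol at PBE0-D3(BJ)/def2-SVP and 19.6 kcal/mol at ωB97M-V/def2-TZVP. Against the level of the geometry, set against B3LYP-D3(BJ)/def2-SVP, B3LYP/6-31G(d)//B3LYP-D3(BJ)/def2-SVP raises the barrier, counted from the separated molecules, by 4.1 kcal/mol, both in electronic energy in the gas phase. In the other case, set against B3LYP-D3(BJ)/def2-SVP, PBE0-D3(BJ)/def2-SVP//B3LYP-D3(BJ)/def2-SVP lowers the barrier, counted from the separated molecules, by 3.8 kcal/mol, both in electronic energy in the gas phase.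

The medium remains. For one solvent model, going from the gas phase to the SMD (solvation model based on density) continuum model of toluene at B3LYP-D3(BJ)/def2-SVP, in electronic energy, lowers the barrier, counted from the separated molecules, by 1.7 kcal/mol. For the other solvent, going from the gas phase to the SMD (solvation model based on density) continuum model of acetonitrile at B3LYP-D3(BJ)/def2-SVP, in electronic energy, lowers the barrier, counted from the separated molecules, by 3.6 kcal/mol.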